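I start with what the forecaster could see. It had the structures, the list of bonds that change, the level and the medium. It had no energy, no length, no bond order from any calculation. Let me stand in the same place for a moment.

The reactant is `C[NH:2][NH:1][CH:9](O)[CH2:8]C`. I read it atom by atom. N2 bears a methyl group and the hydrogen H2. N2 is bonded to N1. N1 is bonded to C9. C9 bears a hydroxyl group and the ethyl group, and C8 is the methylene carbon of that ethyl group. The products are `C/[N:2]=[NH+:1]/[CH-:9]O` and `C[CH3:8]`. What has to happen? C9-C8 breaks. N2-H2 breaks. C8-H2 forms. The ethyl group leaves with H2 as ethane. What stays is a chain of N2, N1 and C9, drawn with a positive formal charge on N1 and a negative one on C9. A neutral saturated molecule goes in, a fragment with separated formal charges comes out.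

Now the forecast. The forecaster reasoned that H2 would have to travel within a small cyclic array of N2, N1, C9, C8 and H2, and that this should make the climb costly. It reasoned further that making a charge-separated fragment from a neutral reactant with no solvent around should be strongly uphill. The forecaster thought that the hydroxyl group on C9 would help the negative carbon only a little. The forecaster judged that the methyl group on N2 would count for nothing much either way. From all this it expected a barrier above what more comfortable hydrogen transfers of this kind cost.

Then the look of the saddle point. The forecaster argued that a saturated carbon such as C8 would be a poor receiver of a hydrogen until its bond to C9 was nearly gone. The forecaster concluded that the hydrogen transfer would have to wait for the carbon-carbon rupture. It therefore expected a late transition state, one that should look like the dipole plus the alkane. For the hydrogen it expected N2-H2 to be considerably stretched, and it expected C8-H2 to be still somewhat long but clearly forming.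

That is the forecast. Now I go through the calculation, geometry first.

I begin with the hydrogen where it starts. The optimised reactant has an N2-H2 distance of 1.02 Å at the reactant end of the path. At the saddle point I find an N2-H2 distance of 1.24 Å at the transition state. On this bond, the forecast of 1.30 Å for N2-H2 came out 0.06 Å too long, which counts as a hit.

Next, the bond that H2 is heading for. The saddle point shows a C8-H2 distance of 1.49 Å, and the path ends with a C8-H2 distance of 1.10 Å at the product end of the path. The blind forecast of 1.50 Å for C8-H2 at the transition state came out 0.01 Å too long, which counts as a hit.

Now the carbon-carbon bond. The path starts from a C9-C8 distance of 1.54 Å at the reactant end of the path and passes through a C9-C8 distance of 2.47 Å at the transition state.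

What moves at the top? The saddle point has a single imaginary frequency of 1246i cm-1. Within that mode, of the stretching of the three forming and breaking bonds in the imaginary mode, C8-H2 makes up 56%. Likewise, of the stretching of the three forming and breaking bonds in the imaginary mode, N2-H2 makes up 44%. And of the stretching of the three forming and breaking bonds in the imaginary mode, C9-C8 makes up 1%.

Lengths alone do not tell me how far each bond has changed. I need bond orders, and a convention for them: the charges are IAO charges and the bond orders are of Wiberg's kind, in the IAO basis. For the carbon-carbon bond, C9-C8 has covered 68% of the way to its product bond order at the transition state. For the bond that H2 leaves, N2-H2 has covered 42% of the way to its product bond order. For the bond that H2 makes, C8-H2 has covered 42% of the way to its product bond order. Across the set, on average the three forming and breaking bonds stand at 50% of their change in bond order. As to where the saddle point sits on the path, the blind forecast that the transition state would be late does not hold: this is a central transition state.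

Only the height is left. I fix the convention once: the level is B3LYP-D3(BJ)/def2-SVP in the gas phase and the energies are given in electronic energy, unless something else is named; a barrier is counted from the minimum at the reactant end of the path. The end point comes before the top. The calculation finds a reaction energy in electronic energy between the minima at the two ends of the path at B3LYP-D3(BJ)/def2-SVP in the gas phase that comes to 23.8 kcal/mol. Two other functionals were tried on the same geometries. One gives a barrier in electronic energy above the minimum at the reactant end of the path at M06-2X/def2-TZVP//B3LYP-D3(BJ)/def2-SVP in the gas phase that comes to 71.7 kcal/mol. The other gives a barrier in electronic energy above the minimum at the reactant end of the path at ωB97M-V/def2-TZVP//B3LYP-D3(BJ)/def2-SVP in the gas phase that comes to 71.3 kcal/mol. At the level of the geometry itself the molecule faces a barrier in electronic energy above the minimum at the reactant end of the path at B3LYP-D3(BJ)/def2-SVP in the gas phase that comes to 64.2 kcal/mol. Against that number, the blind forecast of 58.0 kcal/mol for the barrier in electronic energy above the minimum at the reactant end of the path at B3LYP-D3(BJ)/def2-SVP in the gas phase came out 6.2 kcal/mol too low.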